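How high is the barrier on this catalytic step? Here is the drawing, a chloromethyl ketone beside a ruthenium catalyst: `CC(=O)[NH:8][C@@H](CSCC=C(C)C)[C:1](CCl)=[O:4].[RuH:3]<-1<-2<-3<-4<-56(<-[NH2:7]CC[N:6]6S(=O)(=O)c6ccc(cc6)C)<-[c]6([cH]1[c]5(C)[cH]2[c]4([cH]63)C)C>>CC(=O)[NH:8][C@@H](CSCC=C(C)C)[C@H:1](CCl)[OH:4].[Ru:3]<-1<-2<-3<-4<-56(<-[c]7(C)[cH]5[c]4([cH]3[c]1(C)[cH]72)C)[NH:7]CC[N:6]6S(c1ccc(cc1)C)(=O)=O`. What happens here is the reduction of a carbonyl group by a ruthenium hydride and the amine bound beside it. At the start Ru3 holds mesitylene and a tosylated ethylenediamine. Arrows in the drawing mark ligand atoms that lend electrons to the metal, and arrows from neighbouring carbons stand for one side-on hold. Ru3 holds H3 and N7 holds H7, while C1 carries O4, the chloromethyl group and a chain with the acetamide and the prenyl sulfide. H8 sits on the amide nitrogen, and N6 carries the tosyl group. The geometries and energies stem from the neural network potential OrbMol v2. In the drawing C1-H3 and O4-H7 form while Ru3-H3 and N7-H7 break. At the start and at the end the two molecules lie together as one complex.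

The forecaster was given the structures, the type of step, the method and a remark on the start, and no number. The forecaster reasoned that the electron-rich mesitylene ring pushed density onto ruthenium and made H3 a good hydride donor. It judged that the tosyl group on N6 withdrew charge, which made H7 on N7 more acidic and stabilised the unsaturated amido metal formed afterwards, and it expected both hydrogens to leave in one concerted, asynchronous step with the hydride running ahead of the proton. It reasoned that the chloromethyl group and the nearby amide made C1 unusually electrophilic, which pointed to a saddle point earlier than for a plain ketone. It also judged that the start was a hydrogen-bonded minimum, with O4 already held by H7 and with H8 or the chlorine perhaps adding weak contacts, and it settled on a small barrier. For the energy change it weighed the new carbon-hydrogen and oxygen-hydrogen bonds against the hydride and proton given up, reasoned that the alcohol stayed hydrogen-bonded to the basic amido nitrogen, and committed to a mildly downhill step. At the saddle point it expected the bond from Ru3 to H3 to be stretched only a little, with H3 still far from C1.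

OrbMol v2 aims to copy ωB97M-V/def2-TZVPD, and a small network trained at this level on like steps corrected the electronic energies. Zero-point energy is missing from the electronic energies, and a hydrogen moves in this step. The zero is the starting minimum, in gas-phase electronic energy. The computation yields an activation barrier of 11.2 kcal/mol. The barrier starts from a single arrangement and conformer of the partners, and a lower one may exist. For the barrier the guess came to 7.0 kcal/mol, 4.2 kcal/mol too low. Counted from the start, the final form is 1.1 kcal/mol lower, and the step carries a return barrier of 12.3 kcal/mol. The guess of -4.0 kcal/mol for the end minus the start came out 2.9 kcal/mol too low. Only this step of the cycle was calculated.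

Now the geometry. The hydride still bridges metal and carbon at the saddle point, nearer to carbon, while the proton is on the move. Ru3-H3 is 1.90 Å at the saddle point, and C1-H3 stands at 1.22 Å in the transition structure. The guess for Ru3-H3 in the transition structure, 1.72 Å, came out 0.18 Å too short. On C1-H3 in the transition structure the forecaster gave 1.60 Å, which is 0.38 Å too long. N7-H7 comes to 1.19 Å at the transition state, and O4-H7 stands at 1.31 Å at the transition state. O4-C1 is 1.32 Å at the saddle point, and Ru3-N7 comes to 2.08 Å at the saddle point. The angle Ru3-H3-C1 is 151° in the transition structure, and the angle N7-H7-O4 is 167° in the transition state. The distance H8···N6 moves from 2.2 Å through 2.3 Å at the saddle to 3.8 Å. No bond lengths are given for the start and the end, as too few were checked. A stop on the way, at an ion pair in which only the hydride has moved, is not ruled out by this method, and it would mean a second saddle point.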